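The question: in the step `C[N+:9](=[CH2:5])[N-:4]C(=O)C(F)(F)F.C[CH:7]=[CH2:8]>>C[N:9]1[CH2:5][C@H:7](C)[CH2:8][N:4]1C(=O)C(F)(F)F`, which bonds have to be made and broken, and how far does its barrier depend on the kind of calculation behind it? As drawn, from left to right, this step is a 1,3-dipolar cycloaddition of an azomethine imine to an alkene. Two bonds have to be made, C5-C7 and N4-C8. The double bond C5-N9 drops to a single bond, and the double bond C7-C8 drops to a single bond. In the dipole `[CH2:5]=[N+:9](C)[N-:4]C(=O)C(F)(F)F`, the methylene end C5 is doubly bonded to N9, which carries a methyl group and a formal positive charge. N9 is joined to N4, which carries a formal negative charge and a trifluoroacetyl group. In the alkene `[CH2:8]=[CH:7]C`, which is propene, C7 bears the methyl group and one hydrogen, and C8 is the terminal methylene carbon. The product `C[C@H:7]1[CH2:5][N:9](C)[N:4](C(=O)C(F)(F)F)[CH2:8]1` has a new five-membered ring of N9, C5, C7, C8 and N4, and neither nitrogen bears a formal charge in it. C7 is now a stereocentre bearing the methyl group, and N4 bears C8 beside its trifluoroacetyl group. Geometries from B3LYP-D3(BJ)/def2-SVP; on them electronic energies in the gas phase, barriers from the separated molecules. This step's barrier reads 6.3 kcal/mol at B3LYP-D3(BJ)/def2-SVP and 10.7 kcal/mol at B3LYP-D3(BJ)/def2-TZVP, a move by +4.4 kcal/mol. Computed alike, 339 steps of its class show a median move of +4.9 kcal/mol; the middle eight tenths reach from +3.8 kcal/mol to +6.1 kcal/mol: this step lies inside that span. Take the barrier at B3LYP-D3(BJ)/def2-SVP of a next step computed alike and add the median of its class; the barrier at B3LYP-D3(BJ)/def2-TZVP should lie within 1.2 kcal/mol of that: the sum lay that near in eight of ten or more of the steps counted. With no median added, this step's two barriers, 6.3 kcal/mol and 10.7 kcal/mol, are 4.4 kcal/mol apart; the median puts the sum at 11.2 kcal/mol, a distance of 0.5 kcal/mol: within the allowance. This step belongs to the 339 steps counted.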